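The groups on the reacting atoms can be read off the reaction as drawn, `C[N+:5](=[CH2:3])[N-:8]C(=O)C(F)(F)F.C/[CH:7]=[CH:6]\[N+](=O)[O-]>>C[N:5]1[CH2:3][C@H:6]([N+](=O)[O-])[C@H:7](C)[N:8]1C(=O)C(F)(F)F`. The step drawn here, read from left to right, is a 1,3-dipolar cycloaddition of an azomethine imine to an alkene. In `[CH2:3]=[N+:5](C)[N-:8]C(=O)C(F)(F)F`, N5 carries a positive formal charge and a methyl group, and it is double-bonded to the methylene carbon C3. Its singly bonded neighbour N8 carries a negative formal charge and a trifluoroacetyl group, attached through the carbonyl carbon. In `C/[CH:7]=[CH:6]\[N+](=O)[O-]`, the double bond C6-C7 joins two carbons that each bear one hydrogen: C6 carries the nitro group and C7 a methyl group, and these two groups stand cis across the double bond as drawn. The atoms C3 and N8 are the two ends of the three-atom unit C3, N5, N8, and these ends meet the two alkene carbons. Two bonds form: C3-C6 joins the methylene carbon to the nitro-bearing carbon, and N8-C7 joins the acylated nitrogen to the methyl-bearing carbon. C3-N5 drops to a single bond, and C6-C7 drops to a single bond. The formal charges on N5 and N8 are absent in `C[C@H:7]1[C@@H:6]([N+](=O)[O-])[CH2:3][N:5](C)[N:8]1C(=O)C(F)(F)F`, where a five-membered ring runs through N5, C3, C6, C7 and N8. C6 and C7 are the two stereocentres of the product as drawn. The structures are the gas-phase ones throughout, and a solvent model is laid on them in single-point calculations; a barrier is counted from the separated molecules; every barrier here is an electronic energy at B3LYP-D3(BJ)/def2-SVP. For this step a barrier of 4.9 kcal/mol in a conductor-like polarizable continuum model of acetonitrile stands beside one of 4.2 kcal/mol in the SMD (solvation model based on density) continuum model of acetonitrile; that makes a shift of -0.7 kcal/mol. In the class as counted, 247 steps, the median of the shifts is -0.7 kcal/mol, and -1.2 kcal/mol to -0.4 kcal/mol is the span of eight in ten; this step belongs to those counted and lies within that span. If a further step of this class is in question, the estimate of the barrier in the SMD model of acetonitrile is the value in the conductor-like model of acetonitrile less 0.7 kcal/mol, plus or minus 0.5 kcal/mol, the span's greatest distance from the median; the margin takes up the spread of the shift: how near a continuum model comes to a real solvent is another matter; the margin of this class is larger than half of its median shift (0.5 kcal/mol against 0.7 kcal/mol): in eight of ten counted steps the barrier shifts the same way, by -1.2 kcal/mol at one end and -0.4 kcal/mol at the other. For the step at hand, 4.9 kcal/mol less 0.7 kcal/mol gives 4.2 kcal/mol, the very value computed in the SMD model of acetonitrile, to the tenth; the barrier in the conductor-like model of acetonitrile, left as it is, lies 0.7 kcal/mol from the value computed in the SMD model of acetonitrile. On the same geometries the more reliable ωB97M-V/def2-TZVP puts this step's gas-phase barrier 7.0 kcal/mol higher than B3LYP-D3(BJ)/def2-SVP does.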